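Notes to self, the methoxymethyl member: `COC/[C:9](C)=[S+:5]/[O-:8].COC(=O)[CH:1]=[CH2:3]>>COC[C@@:9]1(C)[S:5][O:8][C@@H:1](C(=O)OC)[CH2:3]1`. The ethyl member: `CC/[C:9](C)=[S+:5]/[O-:8].COC(=O)[CH:1]=[CH2:3]>>CC[C@@:9]1(C)[S:5][O:8][C@@H:1](C(=O)OC)[CH2:3]1`.

Taken from left to right as drawn, the one reaction is a 1,3-dipolar cycloaddition of a sulfine (a thiocarbonyl oxide) to an alkene and so is the other.

The single change: the methoxymethyl member carries a methoxymethyl group where the ethyl member carries an ethyl group. Between the carbon attached to C9 and the end methyl, the methoxymethyl group has an ether oxygen, and the ethyl group has none. On the left-hand side of each reaction stand two separate molecules. One is the sulfine, with C9 double-bonded to S5, the positive formal charge on S5 and the negative one on O8. The other is the alkene, with its double bond C3-C1, a methoxycarbonyl group on C1 and a methylene end at C3. On the right-hand side stands one neutral molecule, a five-membered ring running C9, S5, O8, C1, C3 and back to C9. The new bonds are C9-C3 and O8-C1. C9-S5 drops to a single bond, and C3-C1 drops to a single bond. No drawn bond is gone outright. The changed group sits directly on C9 on both sides, so on an atom whose bonds change: on the left it is on the sulfine carbon, on the right on the ring carbon joined to S5 and C3.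

Reactants and products keep the structures optimised at B3LYP-D3(BJ)/def2-SVP, at whichever level their energy is computed; a reaction energy is, for both members, the difference between the separate, relaxed molecules of the two sides, left-hand side subtracted from right-hand side; neither the kind of energy nor the medium changes: each number is an electronic reaction energy in the gas phase; lower means more negative or less positive, and a lower member is named only where the two differ by more than 1.0 kcal/mol.

At B3LYP/def2-SVP, -30.8 kcal/mol is computed as the reaction energy of the methoxymethyl member, -27.0 kcal/mol as that of the ethyl member: a difference of 3.8 kcal/mol, and the methoxymethyl member lies lower.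

For the reaction energy at B3LYP-D3(BJ)/def2-SVP the calculation returns -38.8 kcal/mol for the methoxymethyl member and -36.6 kcal/mol for the ethyl member: the methoxymethyl member is lower in reaction energy by 2.2 kcal/mol.

The difference, the ethyl member's reaction energy less the methoxymethyl member's, is itself a reaction energy: that of a formal exchange, the ethyl member's reaction run forwards and the methoxymethyl member's run backwards.

On going from B3LYP/def2-SVP to B3LYP-D3(BJ)/def2-SVP the reaction energy of the methoxymethyl member shifts by -8.0 kcal/mol, the one of the ethyl member by -9.6 kcal/mol; the difference was +3.8 kcal/mol and becomes +2.2 kcal/mol: a change of 1.6 kcal/mol.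

In this class, where 480 pairs of 376 reactions are counted, one reaction energy shifts by 9.4 kcal/mol and a pair's difference by 0.5 kcal/mol (median sizes); in eight pairs out of ten the difference changes by 1.2 kcal/mol at most; a lower member is named at B3LYP/def2-SVP in 372 pairs; at B3LYP-D3(BJ)/def2-SVP that member stays lower in 347, gives way in none, and the call is too close in 25; this pair was itself counted.

Given a further pair from this class, estimate the difference at B3LYP-D3(BJ)/def2-SVP by the one at B3LYP/def2-SVP; eight times out of ten the two lie within 1.2 kcal/mol; in 347 of the 372 ranked pairs the lower member stays the same; single reaction energies are shifted at least twice as much, 9.4 kcal/mol against 0.5 kcal/mol in the median; agreement between the two settings is counted; the accuracy of either level is a separate matter.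

Carried over unchanged, this pair's difference would be off by 1.6 kcal/mol, outside the 1.2 kcal/mol allowed; and the methoxymethyl member keeps the lower reaction energy from B3LYP/def2-SVP to B3LYP-D3(BJ)/def2-SVP.

How often such an estimate holds was counted on some computed cases of the class; for further cases it may hold less often.

The def2-SVP basis is too small for the bonds of oxidised sulfur. On the same geometries the more reliable ωB97M-V/def2-TZVP gives reaction energies of -31.3 kcal/mol for the methoxymethyl member and -29.2 kcal/mol for the ethyl member.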